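`C[C:3](=[O:2])[O:8][CH2:7][C@H:9](C)C(F)(F)F`

Take the ester and read off what sits on each reacting atom. C3 is the carbon of the ester group, and it bears a methyl group, the carbonyl oxygen O2 and the ester oxygen O8. O8 links C3 to the methylene carbon C7. C7 is joined to C9, and C9 carries a methyl group, a trifluoromethyl group and the hydrogen H9. Here is the reaction as drawn: `C[C:3](=[O:2])[O:8][CH2:7][C@H:9](C)C(F)(F)F>>C[C:3]([OH:2])=[O:8].C[C:9](C(F)(F)F)=[CH2:7]`. As drawn, from left to right, this step is an ester pyrolysis (syn elimination of an acid from a carboxylic or carbonic ester).

Which bonds must change? H9-O2 forms, while H9-C9 and C7-O8 break. You can also read from the drawing that C9-C7 rises to a double bond, O8-C3 rises to a double bond, and C3-O2 drops to a single bond. The reacting atoms form a ring of six atoms at the transition state: H9, O2, C3, O8, C7 and C9.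

What would you expect from these structures? The forecaster reasoned that the trifluoromethyl group on C9 should make H9 easier to transfer. It reasoned that the primary carbon C7 would be a poor site for carbocation-like character. The forecaster concluded that H9-C9 would change before C7-O8. The forecaster expected one smooth stage along the path. The forecaster expected a central transition state because both bonds would have to be well developed. The forecaster expected the barrier to stand at the upper end for a primary alkyl ester, and it reasoned that the trifluoromethyl group would add a little.

Now turn to the path itself. What follows is electronic energy at B3LYP-D3(BJ)/def2-SVP in the gas phase wherever nothing else is named, with each barrier counted from the minimum at the reactant end of the path. Bond orders are Wiberg bond orders in the IAO basis. Fix your eye on H9-O2, H9-C9 and C7-O8: at 51% of the stretch of the path in which the bonds change the electronic energy at B3LYP-D3(BJ)/def2-SVP in the gas phase is 35.7 kcal/mol above the minimum at the reactant end of the path, with H9-O2 at 1.56 Å (bond order 0.12), H9-C9 at 1.11 Å (0.74), C7-O8 at 1.75 Å (0.77).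

Where does the transition state lie? The transition state lies at 64% of the stretch of the path in which the bonds change. As for its character, the blind forecast that the transition state would be central holds: the three forming and breaking bonds have made 55% of their change in bond order at the transition state, on average: by that measure (under 40% early, over 60% late) it is central; where it lies on the way, in per cent of the stretch, is another measure.

How high is the climb? The calculation gives a 51.2 kcal/mol barrier in electronic energy above the minimum at the reactant end of the path at ωB97M-V/def2-TZVP//B3LYP-D3(BJ)/def2-SVP in the gas phase. Beside it stands a 47.6 kcal/mol barrier in electronic energy above the minimum at the reactant end of the path at B3LYP-D3(BJ)/def2-SVP in the gas phase. The blind forecast of 46.0 kcal/mol for the barrier in electronic energy above the minimum at the reactant end of the path at B3LYP-D3(BJ)/def2-SVP in the gas phase lies 1.6 kcal/mol under the calculated value and counts as a hit.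

Do the bonds change together or one after the other? Along the path H9-C9 and H9-O2 change together. On the sequence of the two breaking bonds, the blind forecast that H9-C9 would change before C7-O8 along the path meets numbers that point both ways: the lengths show C7-O8 stretching first, while the bond orders lean for the forecast and put H9-C9 ahead, though not by enough on every measure for a firm call. The forecast that the path would run in one stage holds: along the path the bonds change in one stage.

Return to H9-O2, H9-C9 and C7-O8: at 76% of the stretch of the path in which the bonds change the electronic energy at B3LYP-D3(BJ)/def2-SVP in the gas phase is 40.6 kcal/mol above the minimum at the reactant end of the path, with H9-O2 at 1.01 Å (bond order 0.70), H9-C9 at 1.69 Å (0.12), C7-O8 at 2.00 Å (0.22). The point at 76% of that stretch is not the path's end: its energy stands 27.7 kcal/mol above the minimum at the product end of the path. The whole step has a reaction energy in electronic energy between the minima at the two ends of the path at B3LYP-D3(BJ)/def2-SVP in the gas phase that comes to 12.9 kcal/mol.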